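Student: Which bonds have to be made and broken in `O=Cc1ccc([CH2:8][c:3]2[n:9][o:7][c:5](=O)[o:6]2)cc1>>O=Cc1ccc([CH2:8][N:9]=[C:3]=[O:6])cc1.O=[C:5]=[O:7]`, and what does each side of the step hold?

Tutor: C8-N9 has to be made, and C8-C3, N9-O7 and C5-O6 have to be broken. The step drawn here, read from left to right, is a loss of carbon dioxide from a dioxazolone to an isocyanate (the Lossen type). Take the left side, which is one molecule, `O=Cc1ccc([CH2:8][c:3]2[n:9][o:7][c:5](=O)[o:6]2)cc1`. It is a benzene ring with a formyl group and, para to that group, a methylene group that links it to a five-membered ring. This ring is built from two carbons, one nitrogen and two oxygens. Going round it, C3 is double-bonded to N9, N9 is bonded to O7, O7 to C5, C5 to O6, and O6 back to C3. C5 also carries a carbonyl oxygen outside the ring, an atom without a label. C8 is the methylene carbon: it holds two hydrogens and the benzene ring, and its fourth partner on the left side is C3. On the right side stand two molecules, the isocyanate `[O:6]=[C:3]=[N:9][CH2:8]c1ccc(C=O)cc1` and carbon dioxide `O=[C:5]=[O:7]`. C8 passes from C3 to N9. The two breaks in the ring leave C3, N9 and O6 in one fragment, and C5, O7 and the carbonyl oxygen in the other. In the isocyanate, N9 is double-bonded to C3, and C3-O6 rises to a double bond. In carbon dioxide, C5 holds O7 and the carbonyl oxygen, and O7-C5 rises to a double bond.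

Reaction energies are differences between the separate, relaxed molecules of the two sides; all energies are electronic energies in the gas phase; the two levels differ in how the energy is computed, not in the structures: the geometries are those of B3LYP-D3(BJ)/def2-SVP. This step's reaction energy reads -38.9 kcal/mol at B3LYP-D3(BJ)/def2-SVP and -42.9 kcal/mol at B3LYP-D3(BJ)/def2-TZVP: a shift of -4.0 kcal/mol. Among the 256 steps counted for this class, the shift has its median at -3.9 kcal/mol; -4.5 kcal/mol to -3.5 kcal/mol holds eight of ten; this step is among those counted and lies inside that span. For a further step of this class, the estimate of the reaction energy at B3LYP-D3(BJ)/def2-TZVP is the value at B3LYP-D3(BJ)/def2-SVP less 3.9 kcal/mol, give or take 0.6 kcal/mol (how far that span reaches from its median); that margin is on the change of level alone. This step by the rule: -38.9 kcal/mol less 3.9 kcal/mol comes to -42.8 kcal/mol; the calculation at B3LYP-D3(BJ)/def2-TZVP has -42.9 kcal/mol; the difference, 0.1 kcal/mol, is inside the margin.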